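Which bonds change in this reaction, and what barrier does the calculation give for it? In `CC(=O)[N-:5]/[N+:9](C)=[N:7]/C.CO/[CH:6]=[CH:1]/C>>CO[C@H:6]1[N:5](C(C)=O)[N:9](C)[N:7](C)[C@@H:1]1C`, an acetyl group sits on N5 and a methyl group on N7, the two ends of the three-nitrogen chain; on the alkene, a methoxy group sits on C6 and a methyl group on C1. As drawn, from left to right, this step is a 1,3-dipolar cycloaddition of an azimine to an alkene. The azimine `C/[N:7]=[N+:9](\C)[N-:5]C(C)=O` carries a formal negative charge on N5 and a formal positive charge on N9, the middle nitrogen, which also bears a methyl group; N9 and N7 are joined by a double bond. The alkene `C/[CH:1]=[CH:6]/OC` has one hydrogen on each of C6 and C1, and its methoxy and methyl groups stand trans across the double bond. Two bonds form: N7-C1 and N5-C6. N7-N9 drops to a single bond, and C1-C6 drops to a single bond. The product `CO[C@@H:6]1[C@@H:1](C)[N:7](C)[N:9](C)[N:5]1C(C)=O` is a five-membered ring of C6, N5, N9, N7 and C1 that carries no formal charge; C6 and C1 are its stereocentres. Barriers are heights above the separated molecules; barriers are told in electronic energy, at B3LYP-D3(BJ)/def2-SVP; nothing was optimised in a solvent model: the gas-phase geometries are kept, and the energy in such a model is computed on them as they are. This step's numbers are for its endo transition state, which lies above the exo one. Endo and exo go by the alkene's methyl group here, and not by its ether group. This step's barrier stands at 5.5 kcal/mol in the gas phase and at 8.0 kcal/mol in a conductor-like polarizable continuum model of toluene: the change of medium shifts the barrier by +2.5 kcal/mol. Looking at all 203 counted steps of this class, the shift of the barrier has +2.3 kcal/mol as its median and +1.0 kcal/mol to +3.5 kcal/mol as the span of eight in ten; this step, itself counted, lies within that span. For a further step that belongs to this class, the class's rule gives that step's barrier in the conductor-like model of toluene as the one in the gas phase plus 2.3 kcal/mol, plus or minus 1.3 kcal/mol, the span's greatest distance from the median; what the margin covers is the shift's spread among the counted steps, not a model's error; the margin of this class is larger than half of its median shift (1.3 kcal/mol against 2.3 kcal/mol): in eight of ten counted steps the barrier shifts the same way, by +1.0 kcal/mol at one end and +3.5 kcal/mol at the other. Carried out on this step, the rule gives 5.5 kcal/mol plus 2.3 kcal/mol, that is 7.8 kcal/mol, beside 8.0 kcal/mol computed in the conductor-like model of toluene, so that 0.2 kcal/mol lies between the two, inside the margin; with nothing added the gap would be 2.5 kcal/mol. On the same geometries the more reliable ωB97M-V/def2-TZVP gives this step a gas-phase barrier of 14.2 kcal/mol.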